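`C[C:5]#[CH:6].C1CC1[S:9][OH:3]>>C/[CH:5]=[CH:6]/[S@:9](C1CC1)=[O:3]`

`C[C:5]#[CH:6].Clc1ccccc1[S:9][OH:3]>>C/[CH:5]=[CH:6]/[S@:9](c1ccccc1Cl)=[O:3]`

One class holds both reactions shown: taken from left to right as drawn, either one is a syn addition of a sulfenic acid to an alkyne over five centres, giving the vinyl sulfoxide.

The single change between the two reactions is the group on S9: a cyclopropyl group in the cyclopropyl member, a 2-chlorophenyl group in the 2-chlorophenyl member. The left-hand side of each reaction holds two separate molecules, propyne and the sulfenic acid of that group. In propyne, C5 bears the methyl group and a triple bond joins it to C6, which carries a hydrogen. In the acid, S9 is bonded to O3, and O3 carries H3. The right-hand side holds one molecule, the vinyl sulfoxide of that group. It has two bonds that the left-hand side lacks, C5-H3 and C6-S9, and O3-H3 is lost. C5-C6 is a triple bond on the left-hand side and a double bond on the right-hand side, and the sulfur-oxygen bond is drawn single on the left-hand side and double on the right-hand side. On both sides the changed group is bonded through a ring carbon directly to S9, an atom whose bonds change. In the 2-chlorophenyl group the chlorine stands on the ring carbon next to that one.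

The level B3LYP-D3(BJ)/def2-SVP and electronic energy are common to the four reaction energies; the four numbers rest on the structures optimised in the gas phase; lower means further towards the negative; at 1.0 kcal/mol or less apart, two reaction energies are too close to call; both reaction energies are defined alike: the difference between the separate, relaxed molecules of the two sides, with the left-hand side subtracted.

Taken in the gas phase, the reaction energy is -26.3 kcal/mol in the cyclopropyl member's case and -23.7 kcal/mol in the 2-chlorophenyl member's; the difference comes to 2.6 kcal/mol, and the lower value belongs to the cyclopropyl member.

The cyclopropyl member's reaction energy in a conductor-like polarizable continuum model of toluene amounts to -25.4 kcal/mol, the 2-chlorophenyl member's to -22.3 kcal/mol; the two differ by 3.1 kcal/mol, with the cyclopropyl member the lower.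

Subtracting the cyclopropyl member's reaction energy from the 2-chlorophenyl member's gives the energy of a formal exchange: the 2-chlorophenyl member's reaction forwards, the cyclopropyl member's backwards.

Putting the conductor-like model of toluene in place of the gas phase shifts the cyclopropyl member's reaction energy by +0.9 kcal/mol and the 2-chlorophenyl member's by +1.4 kcal/mol; with its sign, the difference is +2.6 kcal/mol before and +3.1 kcal/mol after the change, 0.5 kcal/mol apart.

The count for this class covers 279 pairs built from 200 reactions: a reaction energy shifts by 0.6 kcal/mol in the median, a difference by 0.3 kcal/mol (sizes only); eight in ten differences change by 0.5 kcal/mol at most; ranking is possible in the gas phase for 191 pairs: in the conductor-like model of toluene the ranking comes out the same in 181, opposite in none, too close to call in 10; this pair is one of the pairs counted for the class.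

For a pair of the class that was not counted, the difference in the conductor-like model of toluene can be put equal to the one in the gas phase, a rule that is off by 0.5 kcal/mol or less eight times out of ten; of the 191 ranked pairs the ranking survives in 181; one reaction energy alone shifts by 0.6 kcal/mol in the median, at least double the 0.3 kcal/mol of a difference; what is measured is the change of medium, not the error of the continuum model.

The rule, applied to this pair, misses by 0.5 kcal/mol, within the 0.5 kcal/mol allowed; the cyclopropyl member stays the lower member, in the gas phase and in the conductor-like model of toluene.

How often such an estimate holds was counted on some computed cases of the class; for further cases it may hold less often.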